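Question: for the step `CO[c:4]1[cH:9][cH:7]o[cH:8]1.COC(OC)[CH:1]=[O:3]>>COC(OC)[C@H:1]1[C@H:7]2O[C@H:8]([C:4](OC)=[CH:9]2)[O:3]1`, how high is the barrier at each level of theory in hand, and what is the reaction energy at each?

The ring of atoms in which the bonds change has six atoms at the saddle point: C7, C9, C4, C8, O3 and C1. The transition state is exo, with the dimethoxymethyl group as the reference group.

The step drawn here, read from left to right, is a hetero-Diels-Alder reaction of a diene with a heterodienophile.

The diene is `CO[c:4]1[cH:9][cH:7]o[cH:8]1`, a five-membered ring with its oxygen between C7 and C8 and a methoxy group on C4. The heterodienophile is `COC([CH:1]=[O:3])OC`, with the dimethoxymethyl group on C1, the carbon of the carbonyl group. Two bonds form: C7-C1 and C8-O3. C1-O3 drops to a single bond, C7-C9 and C4-C8 each drop to a single bond, and C9-C4 rises to a double bond. In the product `CO[C:4]1=[CH:9][C@@H:7]2O[C@H:8]1[O:3][C@H:1]2C(OC)OC`, three bridges join C7 and C8: the oxygen of the diene, the pair C9 and C4, and the pair C1 and O3.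

The saddle point and the minima on both sides were optimised at B3LYP-D3(BJ)/def2-SVP in the gas phase, and every other level is a single point on those geometries. Unless something else is named, an energy here is an electronic energy at B3LYP-D3(BJ)/def2-SVP in the gas phase and a barrier is counted from the separated molecules. What does each of the other levels do to the barrier? How high is the barrier at each of them? And what reaction energy does each level give?

Take the shifts in turn. For the first single point, going from B3LYP-D3(BJ)/def2-SVP to M06-2X/6-311+G(d,p)//B3LYP-D3(BJ)/def2-SVP, in electronic energy in the gas phase, raises the barrier, counted from the separated molecules, by 2.3 kcal/mol. Next in line, going from B3LYP-D3(BJ)/def2-SVP to M06-2X/def2-TZVP//B3LYP-D3(BJ)/def2-SVP, in electronic energy in the gas phase, raises the barrier, counted from the separated molecules, by 3.6 kcal/mol. For the third single point, going from B3LYP-D3(BJ)/def2-SVP to PBE0-D3(BJ)/def2-TZVP//B3LYP-D3(BJ)/def2-SVP, in electronic energy in the gas phase, lowers the barrier, counted from the separated molecules, by 1.2 kcal/mol. For the fourth and last single point, going from B3LYP-D3(BJ)/def2-SVP to ωB97M-V/def2-TZVP//B3LYP-D3(BJ)/def2-SVP, in electronic energy in the gas phase, raises the barrier, counted from the separated molecules, by 2.2 kcal/mol.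

As for the barriers themselves, keeping the structures of the saddle point and of the minima on both sides as B3LYP-D3(BJ)/def2-SVP gave them, the barrier in electronic energy above the separated molecules in the gas phase is 18.3 kcal/mol at B3LYP-D3(BJ)/def2-SVP, 20.6 kcal/mol at M06-2X/6-311+G(d,p), 21.9 kcal/mol at M06-2X/def2-TZVP, 17.1 kcal/mol at PBE0-D3(BJ)/def2-TZVP and 20.5 kcal/mol at ωB97M-V/def2-TZVP.

Now the two sides of the step, in the same order of levels. The calculation gives a reaction energy of -4.4 kcal/mol between the separate, relaxed molecules of the two sides, in electronic energy at B3LYP-D3(BJ)/def2-SVP in the gas phase. The first single point adds a reaction energy of -7.5 kcal/mol between the separate, relaxed molecules of the two sides, in electronic energy at M06-2X/6-311+G(d,p)//B3LYP-D3(BJ)/def2-SVP in the gas phase. The second brings a reaction energy of -6.2 kcal/mol between the separate, relaxed molecules of the two sides, in electronic energy at M06-2X/def2-TZVP//B3LYP-D3(BJ)/def2-SVP in the gas phase. The third brings a reaction energy of -9.2 kcal/mol between the separate, relaxed molecules of the two sides, in electronic energy at PBE0-D3(BJ)/def2-TZVP//B3LYP-D3(BJ)/def2-SVP in the gas phase. The fourth closes the series with a reaction energy of -8.2 kcal/mol between the separate, relaxed molecules of the two sides, in electronic energy at ωB97M-V/def2-TZVP//B3LYP-D3(BJ)/def2-SVP in the gas phase.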